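`COC(=O)[C:4]1=[C:6](C2CCC2)[N:9](C)[C:8](=[O:5])[C:3]1=[O:7]>>COC(=O)[C:4](/[C:6](C1CCC1)=[N:9]/C)=[C:3]=[O:7].[C-:8]#[O+:5]`

`COC(=O)[C:4]1=[C:6](C(F)(F)F)[N:9](C)[C:8](=[O:5])[C:3]1=O>>COC(=O)[C:4](/[C:6](C(F)(F)F)=[N:9]/C)=[C:3]=O.[C-:8]#[O+:5]`

As drawn, from left to right, either reaction is a loss of carbon monoxide from a pyrrole-2,3-dione to an imidoylketene.

The cyclobutyl member and the trifluoromethyl member share the same reacting core, a five-membered ring of four carbons and one nitrogen. Around this ring, N9 bears a methyl group and is bonded to C6 and C8. C8 carries the carbonyl oxygen O5 and is bonded to C3, which carries a second carbonyl oxygen and is bonded to C4. C4 bears a methyl ester group and is joined to C6 by a double bond. Two bonds break in either reaction: N9-C8 and C8-C3. These two breaks free C8 and O5 as one molecule. Within the remaining chain, N9-C6 rises to a double bond, C4-C6 drops to a single bond and C3-C4 rises to a double bond; in the freed molecule, C8-O5 rises to a triple bond. The one group that is changed stands on C6: a cyclobutyl ring in the cyclobutyl member, a trifluoromethyl group in the trifluoromethyl member. C6 is an atom of neither broken bond, and it is directly bonded to N9, one end of the breaking N9-C8 bond. The products of each reaction are carbon monoxide and an open-chain imidoylketene, in which C3 is the ketene carbon and C6 is the imine carbon.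

Two barriers that lie 1.0 kcal/mol or less apart count as too close to call; the zero of both barriers is the reactant at its lowest located minimum; both kinds of energy are asked on one set of geometries, optimised at B3LYP-D3(BJ)/def2-SVP, with the harmonic frequencies from there; the level and the medium stay the same throughout: B3LYP-D3(BJ)/def2-SVP, in the gas phase; for the free energies every molecule counts as an ideal gas at 1 atm and 298.15 K.

In electronic energy one finds a barrier of 47.5 kcal/mol for the cyclobutyl member and of 43.3 kcal/mol for the trifluoromethyl member; the gap is 4.2 kcal/mol, and the lower barrier is the trifluoromethyl member's.

The cyclobutyl member's barrier stands at 43.0 kcal/mol and the trifluoromethyl member's at 39.3 kcal/mol in free energy: the two lie 3.7 kcal/mol apart, and the trifluoromethyl member has the lower barrier.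

From electronic energy to free energy the cyclobutyl member's barrier moves by -4.5 kcal/mol and the trifluoromethyl member's by -4.0 kcal/mol; the trifluoromethyl member's barrier less the cyclobutyl member's makes a gap of -4.2 kcal/mol before the change and of -3.7 kcal/mol after, a move of 0.5 kcal/mol.

Across 202 counted pairs of 139 reactions in this class, barriers move by 4.6 kcal/mol in the median, gaps by 0.3 kcal/mol, each taken without its sign; in eight of ten pairs the gap moves by 0.8 kcal/mol at most; 139 of the pairs have a gap that is called in electronic energy: in free energy the order is kept in 133 of these, turned round in none and too close to call in 6; this pair is one of those counted.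

As for a further pair of this class, take the gap in electronic energy as the estimate of the gap in free energy, usually to within 0.8 kcal/mol; against a gap's 0.3 kcal/mol, a barrier's own median move is 4.6 kcal/mol: twice as much or more; these numbers leave aside how near the harmonic treatment comes to the truth.

Worked on this pair: a move of 0.5 kcal/mol, within the 0.8 kcal/mol that eight of ten keep; the trifluoromethyl member has the lower barrier in electronic energy and in free energy alike: the order holds.

How often such an estimate holds was counted on some computed cases of the class; for further cases it may hold less often.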